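In the reaction `CC(C)c1ccc(-[c:2]2[n:5][n:6][n:9](C)[n:1]2)cc1>>CC(C)c1ccc([C:2]#[N+:1][N-:9]C)cc1.[N:5]#[N:6]`, a benzene ring sits on C2 of the five-membered ring and a methyl group sits on N9, and the benzene ring carries an isopropyl group para to C2. The step drawn here, read from left to right, is a loss of dinitrogen from a 2,5-disubstituted tetrazole to a nitrile imine. The reactant's ring holds one carbon and four nitrogen atoms. Going round it from C2, one meets N5, N6, N9 and N1, and N1 is bonded back to C2. C2 therefore has N5 and N1 as ring neighbours, while N9 has N6 and N1. The three nitrogen atoms N1, N5 and N6 carry no substituent, and no atom of the reactant carries a formal charge as drawn. Two ring bonds break: C2-N5 and N9-N6. These two bonds flank the adjacent pair N5 and N6. Their loss opens the ring and releases that pair as a separate molecule, `[N:5]#[N:6]`, in which N6-N5 is drawn as a triple bond. The other product is `C[N-:9][N+:1]#[C:2]c1ccc(C(C)C)cc1`, an open chain in which C2-N1 is drawn as a triple bond. In this chain N1 bears a formal positive charge, and N9 bears a formal negative charge along with its methyl group. The benzene ring remains the substituent on C2, and the isopropyl group remains on the benzene ring. The drawn step has no bond forming between atoms that were unbonded in the reactant. The geometries come from B3LYP-D3(BJ)/def2-SVP; the barriers, electronic energies in the gas phase, count from the reactant at its lowest located minimum. This step's barrier is 50.5 kcal/mol at M06-2X/def2-TZVP and 51.6 kcal/mol at ωB97M-V/def2-TZVP: it moves by +1.1 kcal/mol. Among the 171 steps of its class computed alike the median move is +1.3 kcal/mol; between +0.7 kcal/mol and +1.8 kcal/mol lie eight of ten: this step lies inside that span. A next step of this class computed alike: its barrier at M06-2X/def2-TZVP plus the class's median, give or take 0.6 kcal/mol, is what to expect at ωB97M-V/def2-TZVP: it held in eight of ten or more of these steps. For this step the sum is 51.8 kcal/mol and the barrier at ωB97M-V/def2-TZVP 51.6 kcal/mol: 0.2 kcal/mol apart, within the allowance; taken as it is, the barrier at M06-2X/def2-TZVP misses that at ωB97M-V/def2-TZVP by 1.1 kcal/mol; this step is itself among the 171 steps counted.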